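Look at the ring with me, and start with what is drawn. The reactant is `CC1=N[NH:7][CH2:9][C:8](C)=C1`, a six-membered ring with two neighbouring nitrogen atoms. C9 is the only saturated ring carbon. It carries H9 and sits between N7, which bears a hydrogen of its own, and C8. C8 carries a methyl group and is joined by a double bond to the next ring carbon. The product is `[H]/[C-:9]=[NH+:7]/N=C(C)\C=[CH:8]\C`, an open chain. What has to happen? C9-C8 breaks, and that opens the ring. C9-H9 breaks and C8-H9 forms, so the hydrogen moves across to the neighbouring carbon. In the product as drawn, C9 bears a formal negative charge, N7 a formal positive charge, and C9-N7 rises to a double bond. At the saddle point C9, C8 and H9 make a three-membered ring, while N7 stands outside it.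

What would you expect from the drawing alone? A forecaster who saw only the structures reasoned that the lone pair on N7 could feed into C9 once the ring bond stretches. It reasoned that the conjugated chain on the side of C8 could take up the deficiency growing there. The forecaster thought that the hydrogen could not start to move until the two carbons had come apart, so the ring bond should be severed ahead of the transfer. From this it expected a late transition state, and it expected a single barrier that hides two distinguishable stages. The cost should be great, the forecaster argued, since a carbon-carbon bond is broken and charges are separated with no solvent around them.

Now walk along the path. Two conventions come with us. For the energies, the level is B3LYP-D3(BJ)/def2-SVP in the gas phase and the energies are given in electronic energy, unless something else is named; a barrier is counted from the minimum at the reactant end of the path. For the bonds, by bond order is meant the Wiberg bond order in the IAO basis, by charge the IAO charge.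

Where do the three atoms stand at the start of the stretch? Look at the distance between the two carbons and at the hydrogen on C9: 1% into the stretch of the path in which the bonds change, the electronic energy at B3LYP-D3(BJ)/def2-SVP in the gas phase stands at 41.3 kcal/mol above the minimum at the reactant end of the path; C8-H9 is 2.39 Å long (bond order 0.00), C9-H9 is 1.11 Å long (0.94), C9-C8 is 1.96 Å long (0.83).

Next, keep your eye on H9 and on the gap between it and C8. Where is the top? The transition state comes at 66% of the stretch of the path in which the bonds change. At that place the three atoms look like this: 66% into the stretch of the path in which the bonds change, the electronic energy at B3LYP-D3(BJ)/def2-SVP in the gas phase stands at 84.0 kcal/mol above the minimum at the reactant end of the path; C8-H9 is 1.59 Å long (bond order 0.23), C9-H9 is 1.17 Å long (0.70), C9-C8 is 2.50 Å long (0.38).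

Which of the bonds is further on there? At the transition state, C9-C8 is further along than C8-H9, and C9-C8 is further along than C9-H9 at the transition state. You can pin the ring bond down along the path as well: C9-C8 is half changed at 44% of the stretch of the path in which the bonds change. For the new bond to hydrogen, C8-H9 is half changed at 73% of that stretch.

On the sequence, then: the blind forecast that C9-C8 would change before C8-H9 along the path holds: along the path C9-C8 changes before C8-H9. As for the place of the saddle point, the forecast that the transition state would be late does not hold: judged by how far the bond changes have come, the transition state is early. The forecast that the path would run in two stages does not hold: the path has a single stage.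

How high is the climb? The path's own top corresponds to an 84.0 kcal/mol barrier in electronic energy above the minimum at the reactant end of the path at B3LYP-D3(BJ)/def2-SVP in the gas phase. A single-point energy on the same geometries yields a 90.0 kcal/mol barrier in electronic energy above the minimum at the reactant end of the path at ωB97M-V/def2-TZVP//B3LYP-D3(BJ)/def2-SVP in the gas phase. And the height: the blind forecast of 62.0 kcal/mol for the barrier in electronic energy above the minimum at the reactant end of the path at B3LYP-D3(BJ)/def2-SVP in the gas phase lies 22.0 kcal/mol under the calculated value.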